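Question: in the step `C[C:3](=O)[CH:1](C)[N:4](C)[CH:7]=O>>C[C:3](=O)[N:4](C)[CH:1](C)[CH:7]=O`, which has come furthest at the transition state: the new bond between the amide nitrogen and the carbonyl carbon of the acetyl group, or one of the other bonds that form or break?

Answer. As drawn, the reactant `C[C:3](=O)[CH:1](C)[N:4](C)[CH:7]=O` is a methyl ketone with a formamide nitrogen on its alpha carbon, and the product `C[C:3](=O)[N:4](C)[CH:1](C)[CH:7]=O` is an acetamide with an aldehyde there. C1-C7 and N4-C3 form, C1-C3 and N4-C7 break.

Bond by bond, the Wiberg order (IAO basis, at B3LYP-D3(BJ)/def2-SVP) at the reactant end of the path, then at the transition state, then at the product end: C1-C7 0.00, 0.16, 0.95; N4-C3 0.03, 0.80, 1.17; C1-C3 0.93, 0.33, 0.00; N4-C7 1.24, 0.86, 0.04. N4-C3 joins the nitrogen to the acetyl carbonyl carbon, C1-C7 joins the methine carbon to the formyl carbon, and of the bonds that form or break, N4-C3, which forms, has come furthest at the transition state, 67% of its change in bond order, and C1-C7, which forms, least, 17%. The synchronicity at the transition state is 0.69: it is counted over the bonds that form or break (C1-C7, N4-C3, C1-C3 and N4-C7), and 1 would mean that all of them have gone through the same share of their change in bond order.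

In e, and once more in the order reactant end of the path, transition state, product end, the labelled atoms bear these IAO charges, at B3LYP-D3(BJ)/def2-SVP: C1 -0.05, -0.31, -0.04; C3 0.38, 0.39, 0.41; N4 -0.17, -0.01, -0.19; C7 0.29, 0.29, 0.26. C1 is the methine carbon that keeps its methyl group and its bond to nitrogen throughout, N4 is the nitrogen that keeps its own methyl group, and at the transition state C1 is more negative than at the reactant end of the path, by 0.26 e, and than at the product end, by 0.27 e; at the transition state N4 is more positive than at the reactant end of the path, by 0.16 e, and than at the product end, by 0.18 e. Taken together, the labelled atoms bear more charge, whatever its sign, at the transition state than at either end of the path. The Wiberg orders of an atom's own changing bonds, summed at the reactant end of the path, then at the transition state, then at the product end: C1 (C1-C7 and C1-C3): 0.93, 0.49, 0.95, with its lowest value at the transition state; N4 (N4-C3 and N4-C7): 1.27, 1.66, 1.21, with its highest value at the transition state. Of every 100 labelled atoms, in the steps computed for this set as this one was, that have two or more changing bonds and are more negative at the transition state than at either end of the path, the sum of these bonds' orders is lowest at the transition state, by 0.10 or more against both ends, in 95, neither lowest nor highest by that much in 5, and highest in 0; C1 is one of the 95 with the lowest sum at the transition state.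

For the exchange of the two acyl groups across the bond between C1 and N4, the calculation gives an 81.8 kcal/mol barrier in electronic energy above the minimum at the reactant end of the path at ωB97M-V/def2-TZVP//B3LYP-D3(BJ)/def2-SVP in the gas phase.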